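In `CCC[C@@H:1]([CH:5]=[CH2:4])[O:7][C:2](C)=[CH2:9]` the oxygen O7 links two unsaturated fragments. On one side stands C1, which carries a propyl chain and the vinyl group made of C5 and C4. On the other side stands C2, which carries a methyl group and the terminal methylene C9. In the product `CCC/[CH:1]=[CH:5]\[CH2:4][CH2:9][C:2](C)=[O:7]` a new bond C9-C4 forms and O7-C1 breaks. C2-O7 rises to a double bond, C1-C5 rises to a double bond, C9-C2 drops to a single bond, and C5-C4 drops to a single bond. The reacting atoms form a ring of six atoms at the transition state, in a chair shape.

The forecaster reasoned that the methyl group on C2 would feed into the growing carbonyl group and would pull the barrier toward the low side for an ether of this kind. It reasoned that the propyl group on C1 would help to carry the positive character arising at that carbon. The forecaster thought that the cis alkene of the product would demand a pseudo-axial propyl group at a small cost. The reaction energy was expected to be strongly negative, because a carbonyl group would replace an alkene and a carbon-carbon single bond would replace a weaker carbon-oxygen one.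

For what comes next, energies are given in electronic energy at ωB97M-V/def2-TZVP//B3LYP-D3(BJ)/def2-SVP in the gas phase, unless something else is named, and a barrier is counted from the reactant at its lowest located minimum. The saddle point stands at a barrier in electronic energy above the reactant at its lowest located minimum at ωB97M-V/def2-TZVP//B3LYP-D3(BJ)/def2-SVP in the gas phase that comes to 34.5 kcal/mol. On the height of the climb: the blind forecast of 27.0 kcal/mol for the barrier in electronic energy above the reactant at its lowest located minimum at ωB97M-V/def2-TZVP//B3LYP-D3(BJ)/def2-SVP in the gas phase was 7.5 kcal/mol too low. Between the two sides the calculation finds a -18.7 kcal/mol reaction energy in electronic energy between the separate, relaxed molecules of the two sides at ωB97M-V/def2-TZVP//B3LYP-D3(BJ)/def2-SVP in the gas phase. The blind forecast of -19.0 kcal/mol for the reaction energy in electronic energy between the separate, relaxed molecules of the two sides at ωB97M-V/def2-TZVP//B3LYP-D3(BJ)/def2-SVP in the gas phase was 0.3 kcal/mol too low, which counts as a hit.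

The same saddle point can be quoted in other kinds of energy. With vibrations at rest included, going from electronic energy to electronic energy with zero-point energy at B3LYP-D3(BJ)/def2-SVP in the gas phase moves the barrier, counted from the reactant at its lowest located minimum, by 0.9 kcal/mol, which counts as about the same. One kind further on, going from electronic energy to enthalpy at B3LYP-D3(BJ)/def2-SVP in the gas phase lowers the barrier, counted from the reactant at its lowest located minimum, by 1.4 kcal/mol. The free energy appears as a barrier in free energy (harmonic, 1 atm) above the reactant at its lowest located minimum at ωB97M-V/def2-TZVP//B3LYP-D3(BJ)/def2-SVP in the gas phase that comes to 34.5 kcal/mol. With the low modes treated apart, the result is a barrier in free energy (low modes after Grimme, 1 atm) above the reactant at its lowest located minimum at ωB97M-V/def2-TZVP//B3LYP-D3(BJ)/def2-SVP in the gas phase that comes to 34.3 kcal/mol. The standard state of a free energy for dissolved species refers every species to a concentration of one mole per litre and not to a gas at one atmosphere. In that standard state the step has a barrier in free energy (harmonic, 1 M) above the reactant at its lowest located minimum at ωB97M-V/def2-TZVP//B3LYP-D3(BJ)/def2-SVP in the gas phase that comes to 34.5 kcal/mol.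

Next the method is varied on fixed geometries: keeping the structures of the saddle point and of the minima on both sides as B3LYP-D3(BJ)/def2-SVP gave them, the barrier in electronic energy above the reactant at its lowest located minimum in the gas phase is 28.1 kcal/mol at B3LYP-D3(BJ)/def2-SVP, 34.2 kcal/mol at M06-2X/6-311+G(d,p), 35.1 kcal/mol at M06-2X/def2-TZVP, 34.0 kcal/mol at ωB97X-D/def2-TZVP and 34.5 kcal/mol at ωB97M-V/def2-TZVP. As a difference, set against B3LYP-D3(BJ)/def2-SVP, M06-2X/def2-TZVP//B3LYP-D3(BJ)/def2-SVP raises the barrier, counted from the reactant at its lowest located minimum, by 7.1 kcal/mol, both in electronic energy in the gas phase. The medium comes at the end. In the polar continuum, going from the gas phase to the SMD (solvation model based on density) continuum model of acetonitrile at B3LYP-D3(BJ)/def2-SVP, in electronic energy, lowers the barrier, counted from the reactant at its lowest located minimum, by 1.2 kcal/mol. For the hydrocarbon medium, going from the gas phase to the SMD (solvation model based on density) continuum model of toluene at B3LYP-D3(BJ)/def2-SVP, in electronic energy, moves the barrier, counted from the reactant at its lowest located minimum, by 0.8 kcal/mol, which counts as about the same.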